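`O=c1o[cH:9][c:7](C(F)(F)F)[cH:8][cH:1]1.c1csc([C:3]#[CH:2])c1>>O=C1O[C@H:9]2[C:7](C(F)(F)F)=[CH:8][C@@H:1]1[C:3](c1cccs1)=[CH:2]2`

`O=c1o[cH:9][c:7](C(F)(F)F)[cH:8][cH:1]1.CC(C)(C)[C:3]#[CH:2]>>CC(C)(C)[C:3]1=[CH:2][C@H:9]2OC(=O)[C@@H:1]1[CH:8]=[C:7]2C(F)(F)F`

As drawn, from left to right, either reaction is a Diels-Alder reaction of a 2-pyrone with an alkyne.

One change between the two drawings: the group on C3 of the alkyne. The 2-thienyl member has a thiophene ring there, bonded through the ring carbon next to sulfur; the tert-butyl member has a quaternary carbon with three methyl groups. Everything else is shared. C3 is itself a reacting atom and gains a bond in the reaction, so the varied group sits directly on a bond-forming atom.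

Note to self: keep the alkyne ends straight. The alkyne is terminal, C2 carries the hydrogen, and C3-C2 is its triple bond. The other molecule is the pyrone: a six-membered ring with the ring oxygen, the carbonyl carbon next to it, then C1, C8, C7 and C9 in turn back to the oxygen. The trifluoromethyl group stands on C7, and C1, C8 and C9 each carry a hydrogen.

Two bonds form: C1-C3 and C9-C2. Nothing breaks as drawn. C8-C7 rises to a double bond, C1-C8 and C7-C9 drop to single bonds, and C3-C2 drops to a double bond.

Products: a new six-membered carbon ring made of C1, C8, C7, C9, C2 and C3, with the ring oxygen and carbonyl carbon spanning C1 and C9, which gives a bicyclic skeleton. The varied group stays on C3, now an alkene carbon bonded to C1.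

No structure is optimised anew for either level: the geometries are those of B3LYP-D3(BJ)/def2-SVP; both members' barriers are counted from the separated molecules; all barriers here are electronic energies in the gas phase; two barriers that lie 1.0 kcal/mol or less apart count as too close to call.

The barriers at B3LYP-D3(BJ)/def2-SVP are 13.8 kcal/mol for the 2-thienyl member and 17.1 kcal/mol for the tert-butyl member; the gap is 3.3 kcal/mol, and the lower barrier is the 2-thienyl member's.

At B3LYP-D3(BJ)/def2-TZVP the barrier is 17.7 kcal/mol for the 2-thienyl member and 21.1 kcal/mol for the tert-butyl member; the 2-thienyl member's is the lower by 3.4 kcal/mol.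

Going from B3LYP-D3(BJ)/def2-SVP to B3LYP-D3(BJ)/def2-TZVP, the barrier of the 2-thienyl member moves by +3.9 kcal/mol, that of the tert-butyl member by +4.0 kcal/mol; taken as the tert-butyl member's barrier less the 2-thienyl member's, the gap is +3.3 kcal/mol at B3LYP-D3(BJ)/def2-SVP and +3.4 kcal/mol at B3LYP-D3(BJ)/def2-TZVP, a move of 0.1 kcal/mol.

With 533 pairs of 315 reactions of this class counted, by size, the median move is 3.7 kcal/mol for a barrier and 0.5 kcal/mol for a gap, and eight gaps of ten move by 1.0 kcal/mol or less; among the 344 pairs with a called gap at B3LYP-D3(BJ)/def2-SVP the order is the same at B3LYP-D3(BJ)/def2-TZVP for 296, the other way round for none and too close to call for 48; this pair is among those counted.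

For a further pair of this class, carry the gap over from B3LYP-D3(BJ)/def2-SVP to B3LYP-D3(BJ)/def2-TZVP unchanged and allow 1.0 kcal/mol, which covers eight cases of ten; against a gap's 0.5 kcal/mol, a barrier's own median move is 3.7 kcal/mol: twice as much or more; these numbers leave aside how near either level comes to the truth.

This pair's own move of the gap, 0.1 kcal/mol, lies within the 1.0 kcal/mol of eight in ten; and the order stands: the lower barrier is the 2-thienyl member's at B3LYP-D3(BJ)/def2-SVP and at B3LYP-D3(BJ)/def2-TZVP.

How often such an estimate holds was counted on some computed cases of the class; for further cases it may hold less often.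

With the geometries unchanged, a better level, ωB97M-V/def2-TZVP, gives barriers of 24.6 kcal/mol for the 2-thienyl member and 22.2 kcal/mol for the tert-butyl member. By those values the tert-butyl member has the lower barrier, the reverse of the order found above.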